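Where between this ring and the new ring does the saddle point lie? I start with the drawing: `C[c:1]1nc[cH:9][n:2][n:3]1.c1ccc([C:4]#[CH:6])nc1>>C[c:1]1nc[cH:9][cH:6][c:4]1-c1ccccn1.[N:2]#[N:3]`. Partner A is `C[c:1]1nc[cH:9][n:2][n:3]1`, which bears C1, N2, N3 and C9, and partner B is `[CH:6]#[C:4]c1ccccn1`, which bears C4 and C6. Partner A is a six-membered ring with three nitrogens, and N2 and N3 sit side by side in it. A methyl group sits on C1. C9 carries a hydrogen. Partner B is an alkyne: C6 carries a hydrogen, and C4 carries the pyridine ring. Now the bookkeeping. Two bonds form, C1-C4 and C9-C6. Two bonds break, C1-N3 and N2-C9. N2 and N3 leave as dinitrogen, and a new six-membered ring remains. The step drawn here, read from left to right, is a Diels-Alder reaction of a triazine or pyridazine with an alkyne in which dinitrogen leaves in the same kinetic step. From the saddle point the path followed at this level leads down to the aromatic ring and dinitrogen and passes the bicyclic adduct's geometry without stopping at a minimum.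

That leaves me four bonds to follow. Which of the two new bonds has closed up more at the saddle point? Have the two ring bonds begun to stretch? I go to the structure. The optimised saddle point has lengths of 2.43 Å for C1-C4 and 1.97 Å for C9-C6 and 1.38 Å for C1-N3 and 1.39 Å for N2-C9 at the transition state. For the two breaking bonds I need the starting values, so I look there too. The calculation has C1-N3 at 1.34 Å at the reactant end of the path and N2-C9 at 1.33 Å.

Lengths are settled. Now I want bond orders. The bond orders are of Wiberg's kind, in the IAO basis, at B3LYP-D3(BJ)/def2-SVP. The bond order of C9-C6 at the transition state, 0.45, is larger than that of C1-C4, 0.23. How far has each bond come? C9-C6 has made 32% of its change in bond order at the transition state, and C1-C4 has made 17% of its change in bond order. On the breaking side, C1-N3 has made 13% of its change in bond order, and N2-C9 has made 18% of its change in bond order. What about the sequence along the path? Along the path C1-N3 lags behind C9-C6, and along the path N2-C9 and C1-N3 change together. The path runs in two stages through a single transition state, with no minimum between them. Now the position of the saddle point. The four forming and breaking bonds have made 20% of their change in bond order on average at the transition state, and the saddle point is early.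

Which motion carries the system across? The saddle point has a single imaginary frequency of 510i cm-1. C9-C6 makes up 74% of the stretching of the four forming and breaking bonds in the imaginary mode, and C1-C4 makes up 23% of the stretching of the four forming and breaking bonds in the imaginary mode.

I turn to energies. Read every energy as enthalpy at ωB97M-V/def2-TZVP on geometries from B3LYP-D3(BJ)/def2-SVP in the gas phase unless the sentence names something else, and every barrier as measured from the complex of the two partners. What does it cost to bend each partner into shape? The electronic distortion energy of partner B at B3LYP-D3(BJ)/def2-SVP in the gas phase, 12.7 kcal/mol, is smaller than that of partner A, 20.7 kcal/mol. Once bent, the two partners meet with an electronic interaction energy of -15.3 kcal/mol between the two distorted partners at the transition state at B3LYP-D3(BJ)/def2-SVP in the gas phase. How high is the climb? I get a barrier of 27.8 kcal/mol at ωB97M-V/def2-TZVP//B3LYP-D3(BJ)/def2-SVP in the gas phase, in enthalpy, above the complex of the two partners. Where does the step end? The calculation closes it with a reaction energy of -95.5 kcal/mol at ωB97M-V/def2-TZVP//B3LYP-D3(BJ)/def2-SVP in the gas phase, in enthalpy, between the minima at the two ends of the path.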